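`CC(=O)[N-:2]/[N+:9](C)=[N:1]/C(F)(F)F.Br[C:6]#[CH:3]>>CC(=O)[N:2]1[N:9](C)[N:1](C(F)(F)F)[CH:3]=[C:6]1Br`

`CC(=O)[N-:2]/[N+:9](C)=[N:1]/C1CC1.Br[C:6]#[CH:3]>>CC(=O)[N:2]1[N:9](C)[N:1](C2CC2)[CH:3]=[C:6]1Br`

Each of the two reactions drawn here, read from left to right, is a 1,3-dipolar cycloaddition of an azimine to an alkyne.

The two structures differ in one group, the one on N1: a trifluoromethyl group in the trifluoromethyl member, a cyclopropyl group in the cyclopropyl member. Everything else in the drawings is shared. In each azimine three nitrogens form a chain, N2, N9 and N1 in that sequence. N2 carries an acetyl group and a formal negative charge; N9 carries a methyl group and a formal positive charge, and is double-bonded to N1. The partner in both members is bromoacetylene, whose triple bond C3-C6 has hydrogen on C3 and bromine on C6. Two bonds form in each reaction, N1-C3 and N2-C6, and no bond is drawn as breaking. N1-N9 drops to a single bond, and C3-C6 is a double bond in the product. The varied group stands directly on a reacting atom: N1 is the nitrogen that receives the new bond to C3. Each product is a neutral five-membered ring, closed through N2, N9, N1, C3 and C6, in which every group stays on its atom.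

The level and the medium stay the same throughout: B3LYP-D3(BJ)/def2-SVP, in the gas phase; the zero of both barriers is the separated molecules; the geometries come from B3LYP-D3(BJ)/def2-SVP for both kinds of energy, the harmonic frequencies from the same level; which barrier is the lower is said only for gaps over 1.0 kcal/mol; the free energies are for 298.15 K, each molecule taken as an ideal gas at 1 atm; at the saddle point the two molecules move as one: of two molecules' translation and rotation only one molecule's is left, and the free energy counts that loss where the electronic energy does not.

In electronic energy the barrier is 8.0 kcal/mol for the trifluoromethyl member and 8.2 kcal/mol for the cyclopropyl member: the two lie 0.2 kcal/mol apart, too close to call.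

In free energy one finds a barrier of 20.7 kcal/mol for the trifluoromethyl member and of 21.9 kcal/mol for the cyclopropyl member; between the two lies a gap of 1.2 kcal/mol, the trifluoromethyl member being the lower.

The change from electronic energy to free energy moves the trifluoromethyl member's barrier by +12.7 kcal/mol and the cyclopropyl member's by +13.7 kcal/mol; the cyclopropyl member's barrier less the trifluoromethyl member's makes a gap of +0.2 kcal/mol before the change and of +1.2 kcal/mol after, a move of 1.0 kcal/mol.

Across 532 counted pairs of 359 reactions in this class, a barrier's move has a median size of 13.1 kcal/mol, a gap's move one of 0.5 kcal/mol, and eight of ten gaps move by no more than 1.0 kcal/mol; 355 of the pairs have a gap that is called in electronic energy: in free energy the order is kept in 315 of these, turned round in 1 and too close to call in 39; the count holds this pair too.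

If a further pair of this class is in question, carry the gap over from electronic energy to free energy unchanged and allow 1.0 kcal/mol, which covers eight cases of ten; against a gap's 0.5 kcal/mol, a barrier's own median move is 13.1 kcal/mol: twice as much or more; none of these numbers says how accurate the harmonic treatment is.

This pair's gap moves by 1.0 kcal/mol, within the 1.0 kcal/mol that eight of ten keep; too close to call in electronic energy, the pair's order is called in free energy: the trifluoromethyl member has the lower barrier.

How often such an estimate holds was counted on some computed cases of the class; for further cases it may hold less often.

Outside that comparison, on the same geometries, the more reliable ωB97M-V/def2-TZVP gives electronic barriers of 15.1 kcal/mol for the trifluoromethyl member and 14.9 kcal/mol for the cyclopropyl member.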